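Bonds to make and break, by atom label, start from the drawing: `C[C:7](=[CH2:3])[N-:1][N+:2]#[C:9]c1ccccc1Cl>>C[C:7]1=[N:1][N:2]=[C:9](c2ccccc2Cl)[CH2:3]1`. The step drawn here, read from left to right, is a 1,5-electrocyclisation of an N-vinyl nitrile imine. C9-C3 is the one new bond on the product side. No bond is gone as drawn; the other changes are changes of multiplicity between atoms that stay joined. The reactant is an open chain of five atoms, C3, C7, N1, N2, C9, with a carbon at each end. C3 is a methylene end, double-bonded to C7. C7 also carries a methyl group and a single bond to N1. N1 bears a formal negative charge and N2 a formal positive charge, and N2 is triple-bonded to C9. C9 carries the ortho-chlorophenyl group, a benzene ring with chlorine on the carbon next to the point of attachment. The product is a neutral five-membered ring made of those same five atoms, with two adjacent nitrogens and no formal charges. C7-C3 drops to a single bond, and N1-C7 rises to a double bond. C9-N2 is triple on the reactant side and double on the product side. In the ring, C3 is the one carbon with hydrogens, and C7 and C9 carry the methyl group and the ortho-chlorophenyl group as substituents. Electronic energies in the gas phase are used throughout; reaction energies are differences between the reactant and the product, each at its lowest located minimum; the geometries come from B3LYP-D3(BJ)/def2-SVP and stay the same at both levels. This step's reaction energy is -36.9 kcal/mol at B3LYP/def2-SVP and -38.8 kcal/mol at B3LYP-D3(BJ)/def2-SVP; that is a shift of -1.9 kcal/mol. Within the class, over 133 counted steps, the median shift is -1.5 kcal/mol and eight of ten fall between -2.1 kcal/mol and -0.7 kcal/mol; this step is among those counted and lies inside that span. As to a further step of the class, the class's rule gives that step's reaction energy at B3LYP-D3(BJ)/def2-SVP as the one at B3LYP/def2-SVP less 1.5 kcal/mol; 0.8 kcal/mol is the margin (how far that span reaches from its median); that margin is on the change of level alone. Worked on this step, -36.9 kcal/mol less 1.5 kcal/mol makes -38.4 kcal/mol; at B3LYP-D3(BJ)/def2-SVP the calculation gives -38.8 kcal/mol, 0.4 kcal/mol away, inside the margin. On the same geometries the more reliable ωB97M-V/def2-TZVP gives this step a reaction energy of -50.0 kcal/mol.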